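`Br/[CH:9]=[CH:1]/[CH:7]=[CH2:5].CO/[CH:8]=[CH:4]/C=O`

Looking at the two structures on the board, the forecaster thought of the substituents before anything else. It reasoned that the aldehyde group on C4 would pull density out of the double bond of the smaller molecule, and that C8 would thereby be its most electrophilic carbon. The forecaster argued that the methoxy group on C8 would push density back in. For the four-carbon partner, the forecaster judged that the unsubstituted end C5 would be the more nucleophilic terminus, since the bromine on C9 should withdraw density from that carbon. From there the forecaster concluded that C5 and C8 should be close at the saddle point, and that C9 and C4 should still stand apart by a clearly greater distance. For the barrier, the forecaster reasoned that the methoxy group would counteract the help of the aldehyde group, and that the bromine would add a cost at the second contact. With both contacts expected to be long, the forecaster inferred that the saddle point should come early on the path.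

Now let us put names on the board before we go on: partner A is `[CH2:5]=[CH:7]/[CH:1]=[CH:9]/Br`, which bears C1, C5, C7 and C9, and partner B is `CO/[CH:8]=[CH:4]/C=O`, which bears C4 and C8. The whole change, with labels, is `Br/[CH:9]=[CH:1]/[CH:7]=[CH2:5].CO/[CH:8]=[CH:4]/C=O>>CO[C@@H:8]1[CH2:5][CH:7]=[CH:1][C@@H:9](Br)[C@H:4]1C=O`. Reading it as drawn, C5-C8 forms and C9-C4 forms, and a six-membered carbocycle results. C5-C7, C1-C9 and C8-C4 each drop to a single bond, while C7-C1 rises to a double bond. The reacting atoms form a ring of six at the transition state, in the endo arrangement, with the aldehyde's carbonyl group s-cis to the C8-C4 double bond.

We start with geometry. In the optimised saddle point we find C5-C8 at 2.06 Å at the transition state. On that distance, the forecast of 2.10 Å for C5-C8 was 0.04 Å too long, which counts as a hit. The other contact is the one between the carbon that bears the bromine and the carbon that bears the aldehyde group, and here the structure has C9-C4 at 2.37 Å. The forecast of 2.55 Å for C9-C4 was 0.18 Å too long. For reference, the finished ring shows C5-C8 at 1.54 Å at the product end of the path and C9-C4 at 1.53 Å.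

How far have the bonds themselves come? A word on terms: by bond order is meant the Wiberg bond order in the IAO basis, by charge the IAO charge, at B3LYP-D3(BJ)/def2-SVP. On that scale, C5-C8 stands at 48% of its change in bond order at the transition state, and C9-C4 stands at 28% of its change in bond order. For the pair, the two forming bonds have made 38% of their change in bond order on average. As to where on the path this saddle point lies, the blind forecast that the transition state would be early holds: this is an early transition state.

Next we ask what it costs to bring the two molecules into that shape, and for this we need a convention: what follows is electronic energy at ωB97M-V/def2-TZVP on geometries from B3LYP-D3(BJ)/def2-SVP in the gas phase wherever nothing else is named, with each barrier counted from the separated molecules. At the level of the geometries, the 22.7 kcal/mol of electronic energy to distort partner A, the 17.1 kcal/mol of electronic energy to distort partner B and the electronic interaction energy of -23.9 kcal/mol between them add up to the barrier of 15.9 kcal/mol in electronic energy above the separated molecules at B3LYP-D3(BJ)/def2-SVP in the gas phase. The products lie at a -38.9 kcal/mol reaction energy in electronic energy between the separate, relaxed molecules of the two sides at ωB97M-V/def2-TZVP//B3LYP-D3(BJ)/def2-SVP in the gas phase. That leaves the height of the climb, for which the calculation gives a barrier of 22.4 kcal/mol in electronic energy above the separated molecules at ωB97M-V/def2-TZVP//B3LYP-D3(BJ)/def2-SVP in the gas phase. Set against that number, the blind forecast of 23.0 kcal/mol for the barrier in electronic energy above the separated molecules at ωB97M-V/def2-TZVP//B3LYP-D3(BJ)/def2-SVP in the gas phase was 0.6 kcal/mol too high, which counts as a hit.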